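A: The step on the board is `C#[C:3][C:4](=O)[N:5](C)[C:6](=O)O>>C[N:5]=[C:4]=O.C#[C:3][C:6](=O)O`. The forecaster pictured a thermal fragmentation with the alkynyl group migrating across N5.

B: Before we go on, what can be read off the drawing itself?

A: C3 is the inner carbon of a terminal alkyne and is bonded to C4, a carbonyl carbon. N5 links C4, C6 and a methyl group. C6 carries a carbonyl oxygen and a hydroxyl group. On the way to the products, C6-C3 forms, C4-C3 breaks and N5-C6 breaks, while N5-C4 rises to a double bond. The two fragments are `C[N:5]=[C:4]=O` and `C#[C:3][C:6](=O)O`. At the transition state the reacting atoms C3, C4, N5 and C6 make a ring of four atoms.

B: How did the forecaster rate the cost of that ring?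

A: It reasoned that a four-membered cyclic arrangement would be hard to reach. It thought that C3 would sit bridged between two carbonyl carbons with poor overlap.

B: Did it see anything that would help?

A: The forecaster argued that a linear alkynyl carbon could tolerate partial bonding to two centres. It judged that C6 would be electrophilic enough to accept the group, and that the developing isocyanate would offer a stabilising outlet. It expected no strong push from any charged group, so the barrier should stand well above typical pericyclic values.

B: And the geometry of the saddle point?

A: The forecaster expected C3 to lie roughly midway between C4 and C6. It reasoned that C4-C3 would be clearly stretched. It expected N5-C6 to be lengthened yet still substantially bonded. It concluded that this bridged transition state would be central.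

B: Let us take the height of the climb now.

A: The level is ωB97M-V/def2-TZVP//B3LYP-D3(BJ)/def2-SVP in the gas phase and the energies are given in electronic energy, unless something else is named; a barrier is counted from the minimum at the reactant end of the path. Keeping the structures of the saddle point and of the minima on both sides as B3LYP-D3(BJ)/def2-SVP gave them, the barrier in electronic energy above the minimum at the reactant end of the path in the gas phase is 73.7 kcal/mol at B3LYP-D3(BJ)/def2-SVP, 75.7 kcal/mol at M06-2X/def2-TZVP and 74.7 kcal/mol at ωB97M-V/def2-TZVP. The blind forecast of 48.0 kcal/mol for the barrier in electronic energy above the minimum at the reactant end of the path at ωB97M-V/def2-TZVP//B3LYP-D3(BJ)/def2-SVP in the gas phase lies 26.7 kcal/mol under the calculated value.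

B: What separates the two ends of the path?

A: The calculation places a 13.8 kcal/mol reaction energy in electronic energy between the minima at the two ends of the path at ωB97M-V/def2-TZVP//B3LYP-D3(BJ)/def2-SVP in the gas phase between them.

B: Now the bonds, one at a time. What about the link between C3 and C4?

A: The optimised structures have C4-C3 measuring 1.46 Å at the reactant end of the path and C4-C3 measuring 2.01 Å at the transition state. The forecast of 1.95 Å for C4-C3 is 0.06 Å shorter than the calculated value and counts as a hit.

B: The link between N5 and C6?

A: Here the computed path has N5-C6 measuring 1.43 Å at the reactant end of the path and N5-C6 measuring 1.70 Å at the transition state. The forecast of 1.62 Å for N5-C6 is 0.08 Å shorter than the calculated value and counts as a hit.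

B: And the new bond to C3?

A: The saddle point has C6-C3 measuring 1.68 Å, and the path ends with C6-C3 measuring 1.46 Å at the product end of the path. Against the forecast of a roughly midway position, C3 lies nearer to C6 than to C4 at the saddle point.

B: Which motion carries the imaginary mode?

A: The saddle point has a single imaginary frequency of 696i cm-1. C4-C3 makes up 58% of the stretching of the three forming and breaking bonds in the imaginary mode. C6-C3 makes up 22% of the stretching of the three forming and breaking bonds in the imaginary mode, and N5-C6 makes up 20% of the stretching of the three forming and breaking bonds in the imaginary mode.

B: How far has each bond come at that point?

A: The bond orders are of Wiberg's kind, in the IAO basis and the charges are IAO charges, at B3LYP-D3(BJ)/def2-SVP. The saddle point carries a C6-C3 bond order of 0.67 at the transition state, a C4-C3 bond order of 0.32 and an N5-C6 bond order of 0.55. Next to these stands an N5-C4 bond order of 1.51. C6-C3 stands at 66% of its change in bond order, and C4-C3 stands at 68% of its change in bond order. N5-C6 stands at 46% of its change in bond order.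

B: Set side by side, how do they compare?

A: C4-C3 and C6-C3 are about equally far along at the transition state, and at the transition state, C6-C3 is further along than N5-C6. Along the path the bonds change in one stage, and along the path C6-C3 and C4-C3 change together. The three forming and breaking bonds have made 60% of their change in bond order on average at the transition state, with a synchronicity of 0.88 at the transition state.

B: And the look of the transition state?

A: The blind forecast that the transition state would be central does not hold: the transition state is late.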